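I start with what the forecaster could see. It had the two structures, the bonds that change, the level and the medium. It had no number from the calculation. I put myself in the same seat and look.

The reactant is `NC(=O)[c:9]1[cH:8][cH:12][cH:1][c:2]([O:3][CH2:13][CH:10]=[CH2:11])[cH:4]1`. An allyl group hangs on the ether oxygen O3. O3 sits on ring carbon C2. Next to C2 is C1, which carries a hydrogen. The primary amide group sits on C9, across the ring from C1. The product is `NC(=O)[C:9]1=[CH:4][C:2](=[O:3])[C@H:1]([CH2:11][CH:10]=[CH2:13])[CH:12]=[CH:8]1`. There the allyl group is attached to C1 through C11, and O3 is a carbonyl oxygen on C2.

I commit to the bond changes. O3-C13 breaks. C1-C11 forms. The allyl group turns end for end: C13-C10 rises to a double bond, and C10-C11 drops to a single bond. C2-O3 rises to a double bond. The atoms O3, C13, C10, C11, C1 and C2 close the loop. That is a ring of six at the transition state, and its shape is a chair.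

Now the forecast. The forecaster reasoned that the benzene ring would have to give up its special stabilisation on the way to the saddle point. It expected this to make the step harder than the same shift in a plain vinyl allyl ether. The forecaster thought the amide group opposite C1 would draw some density away from the carbon that receives the new bond. It expected a slight increase of the barrier from that, not an acceleration. For the geometry, the forecaster argued that the growing carbonyl at C2 should help the ether bond to come apart, while the new bond at C1 would have to pay for the lost ring stabilisation. It therefore expected the breaking of the oxygen-carbon bond to run ahead of the making of the carbon-carbon bond. It expected the forming carbon-carbon contact to be the longer of the two partial bonds. The forecaster judged that both bonds would stand roughly midway, and it guessed a central transition state.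

On to the computed saddle point. I take the new bond to begin with. The optimised structure has C1-C11 at 2.19 Å at the transition state. The forecast of 2.15 Å for C1-C11 was 0.04 Å too short, which counts as a hit.

Next the ether bond. It starts with O3-C13 at 1.42 Å at the reactant end of the path, and the saddle point shows O3-C13 at 2.14 Å at the transition state. For this length, the forecast of 2.00 Å for O3-C13 was 0.14 Å too short, which counts as a hit.

How high is the climb? I need a convention before I name an energy: what follows is electronic energy at B3LYP-D3(BJ)/def2-TZVP on geometries from B3LYP-D3(BJ)/def2-SVP in the gas phase wherever nothing else is named, with each barrier counted from the minimum at the reactant end of the path. The calculation finds a 31.6 kcal/mol barrier in electronic energy above the minimum at the reactant end of the path at B3LYP-D3(BJ)/def2-TZVP//B3LYP-D3(BJ)/def2-SVP in the gas phase. The blind forecast of 32.5 kcal/mol for the barrier in electronic energy above the minimum at the reactant end of the path at B3LYP-D3(BJ)/def2-TZVP//B3LYP-D3(BJ)/def2-SVP in the gas phase was 0.9 kcal/mol too high, which counts as a hit. The far side of the step comes out with a reaction energy of 11.6 kcal/mol in electronic energy between the minima at the two ends of the path at B3LYP-D3(BJ)/def2-TZVP//B3LYP-D3(BJ)/def2-SVP in the gas phase.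

How far have the two bonds come at the top? A word on terms: by bond order is meant the Wiberg bond order in the IAO basis, by charge the IAO charge, at B3LYP-D3(BJ)/def2-SVP. I read a bond order of 0.38 for C1-C11 at the transition state and a bond order of 0.29 for O3-C13. In terms of progress, C1-C11 has covered 40% of the way to its product bond order, and O3-C13 has covered 70% of the way to its product bond order. Across the pair, the two forming and breaking bonds have made 55% of their change in bond order on average. That leaves the place of the saddle point on the path: the blind forecast that the transition state would be central holds: this is a central transition state. B3LYP-D3(BJ)/def2-TZVP puts this step's barrier too low: on the same geometries ωB97M-V/def2-TZVP gives 39.5 kcal/mol.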